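`COC(=O)[C@H]1C[N:7]([Si:5](C)(C)C)[C:6]1=[O:1]`

Start with the bonds to be made and broken, Si5-O1 and Si5-N7, and read them off the reaction as drawn: `COC(=O)[C@H]1C[N:7]([Si:5](C)(C)C)[C:6]1=[O:1]>>COC(=O)[C@H]1C[N:7]=[C:6]1[O:1][Si:5](C)(C)C`. As drawn, from left to right, this step is a 1,3-shift of a silyl group from nitrogen to oxygen.

What do you have on the left? A four-membered lactam, with a methyl ester on one ring carbon and a trimethylsilyl group on the ring nitrogen. Its ring runs from N7 to the carbonyl carbon C6, then to the stereocentre that bears the ester and one hydrogen, then through a methylene group back to N7. And on the right? A silyl imidate, whose four-membered ring now holds a carbon-nitrogen double bond.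

What is new on the product side? Si5-O1 is a new bond, and Si5-N7 is lost. At C6, N7-C6 rises to a double bond and C6-O1 drops to a single bond.

What sits at the reacting atoms? Si5 bears three methyl groups. N7 has the ring methylene as a neighbour and carries no hydrogen. C6 is bonded to the ring carbon with the ester. O1 has C6 as its sole partner on the left, and C6 and Si5 as its partners on the right. Neither molecule carries a formal charge.

The two levels differ in how the energy is computed, not in the structures: the geometries are those of B3LYP-D3(BJ)/def2-SVP; electronic energies in the gas phase are used throughout; each reaction energy is taken between the reactant and the product, each at its lowest located minimum. For this step the calculation gives a reaction energy of 7.8 kcal/mol at M06-2X/def2-TZVP and of 9.0 kcal/mol at ωB97M-V/def2-TZVP; the shift is +1.2 kcal/mol. In this class, with 198 steps counted, the median shift is +0.9 kcal/mol and eight of ten fall between +0.5 kcal/mol and +1.4 kcal/mol; this step is among those counted and lies inside that span. With a further step of this class in hand, add 0.9 kcal/mol to its reaction energy at M06-2X/def2-TZVP to estimate the one at ωB97M-V/def2-TZVP, allowing 0.5 kcal/mol, as far as that span reaches from the median; that margin is on the change of level alone. For this step the rule yields 7.8 kcal/mol plus 0.9 kcal/mol, that is 8.7 kcal/mol; the value computed at ωB97M-V/def2-TZVP is 9.0 kcal/mol; the two values lie 0.3 kcal/mol apart, inside the margin.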